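Question: Which bonds change in `CCC[C@@H:2](C)[C:1](=O)[CH:6]=[N+:3]=[N-:5]>>CCC[C@@H:2](C)[CH:6]=[C:1]=O.[N:3]#[N:5]`, and how high is the barrier of this step?

Answer: Start with the carbonyl carbon C1, which stands between two neighbours. On one side lies C2, a stereocentre that bears a hydrogen, a methyl group and a propyl chain. On the other side lies C6, which bears a hydrogen and the diazo group. In that group the inner nitrogen N3 carries the formal positive charge and the terminal nitrogen N5 the formal negative charge. The oxygen on C1 completes the carbonyl group of the diazoketone `CCC[C@@H](C)C(=O)C=[N+]=[N-]`.

Now compare the two sides of the arrow. The products are the ketene `CCC[C@@H:2](C)[CH:6]=[C:1]=O` and dinitrogen `[N:3]#[N:5]`, and neither bears a formal charge. All seven carbons of the reactant stay in the ketene, but their connectivity differs: C2 is bonded to C1 on the left and to C6 on the right. So C2 shifts from C1 to C6, taking its methyl group, its propyl chain and its hydrogen with it. C2-C6 forms as the new bond, and C2-C1 breaks. C6-N3 breaks as well, and the two nitrogens leave as dinitrogen, so N3-N5 rises to a triple bond. C1-C6 rises to a double bond, and C1 keeps its oxygen, which gives the two adjacent double bonds of the ketene. One bond forms and two break. As drawn, the stereocentre at C2 keeps its arrangement, with C6 standing where C1 stood.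

No structure was relaxed in a solvent: each number there rests on single points at the gas-phase geometries and is set against the gas phase; energies are electronic, at B3LYP-D3(BJ)/def2-SVP, the barrier counted from the minimum at the reactant end of the path; 0.5 kcal/mol or less counts as about the same. The calculation finds a barrier of 42.1 kcal/mol in the gas phase. In acetonitrile the conductor-like model lowers the barrier by 0.4 kcal/mol and SMD lowers it by 0.1 kcal/mol: both count as about the same as in the gas phase. In toluene the conductor-like model lowers the barrier by 0.2 kcal/mol and SMD raises it by 0.7 kcal/mol: the first counts as about the same as in the gas phase. Between the two solvents in the conductor-like model the barrier differs by 0.2 kcal/mol, which counts as about the same. Charges are IAO charges. The labelled atoms are the carbonyl carbon C1, the stereocentre C2, the diazo carbon C6 and the two nitrogens N3 and N5; at them C2-C6 forms, C2-C1 and C6-N3 break, C1-C6 rises to a double bond and N3-N5 rises to a triple bond. At the transition state the labelled atoms bear 0.39 e less charge, signs aside, than at the reactant end of the path. Of every 100 steps computed alike whose labelled atoms bear over 0.10 e less charge, signs aside, at the transition state, acetonitrile in the conductor-like model lowers the barrier in 31, leaves it about the same in 36 and raises it in 33: this step is one of the 36 with about the same barrier; in SMD acetonitrile leaves this step's barrier about the same. With the geometries unchanged, a better level, ωB97M-V/def2-TZVP, gives this step a gas-phase barrier of 33.8 kcal/mol.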